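I read the drawing through once: `FC(F)c1cccc[n:7]1.CC(C)[C:1](=[O:3])[O:4][OH:8]>>FC(F)c1cccc[n+:7]1[O-:8].CC(C)[C:1]([OH:3])=[O:4]`. On the left stand two molecules. The pyridine ring has six atoms. N7 is its nitrogen, with no formal charge and no hydrogen on it. One ring carbon bonded to N7 carries a difluoromethyl group, and the other ring carbon bonded to N7 carries only hydrogen. In the second molecule, O8 carries H8 and is bonded to O4. O4 sits on C1, C1 is double-bonded to O3, and an isopropyl group completes C1.

The step drawn here, read from left to right, is an oxidation of a pyridine at nitrogen to its N-oxide by a peracid.

Now I count the changes. Two bonds form: N7-O8 and H8-O3. Two bonds break: O8-H8 and O8-O4. In the drawing, C1-O3 drops to a single bond and O4-C1 rises to a double bond.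

That gives me one saddle point to put a height on. How high does it stand? Counted from where, and in which kind of energy? If I leave the geometries alone and change only the level, how far does the number move?

I fix my terms now: the level is ωB97M-V/def2-TZVP//B3LYP-D3(BJ)/def2-SVP in the gas phase, the energies are given in electronic energy and a barrier is counted from the separated molecules, unless something else is named. With those terms, this saddle point has a 24.7 kcal/mol barrier above the separated molecules, in electronic energy at ωB97M-V/def2-TZVP//B3LYP-D3(BJ)/def2-SVP in the gas phase.

That is one number for one saddle point. Next I hold the geometries still and go through the levels. On the geometries optimised at B3LYP-D3(BJ)/def2-SVP, the saddle point's and those of the minima on both sides, the barrier in electronic energy above the separated molecules in the gas phase comes to 12.8 kcal/mol at B3LYP-D3(BJ)/def2-SVP, 12.9 kcal/mol at B3LYP-D3(BJ)/6-31G(d), 21.5 kcal/mol at ωB97X-D/def2-SVP, 24.6 kcal/mol at ωB97X-D/def2-TZVP and 24.7 kcal/mol at ωB97M-V/def2-TZVP.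

Now the shifts, one at a time. Each starts from the level that produced the geometries. I begin with the other hybrid entry. In electronic energy in the gas phase, the change from B3LYP-D3(BJ)/def2-SVP to B3LYP-D3(BJ)/6-31G(d)//B3LYP-D3(BJ)/def2-SVP moves the barrier, counted from the separated molecules, by 0.1 kcal/mol: the two values count as about the same.

I move on to the next level. In electronic energy in the gas phase, the change from B3LYP-D3(BJ)/def2-SVP to ωB97X-D/def2-SVP//B3LYP-D3(BJ)/def2-SVP raises the barrier, counted from the separated molecules, by 8.7 kcal/mol.

One shift remains. In electronic energy in the gas phase, the change from B3LYP-D3(BJ)/def2-SVP to ωB97X-D/def2-TZVP//B3LYP-D3(BJ)/def2-SVP raises the barrier, counted from the separated molecules, by 11.8 kcal/mol.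

Where does the step lead? The products are `[O-:8][n+:7]1ccccc1C(F)F` and `CC(C)[C:1](=[O:4])[OH:3]`. N7 now carries a formal positive charge and O8 a formal negative charge, and the former H8 sits on O3. I want the energy of that end of the path.

The path has a -25.3 kcal/mol reaction energy between the minima at the two ends of the path, in electronic energy at B3LYP-D3(BJ)/def2-SVP in the gas phase.

The step shows a -22.4 kcal/mol reaction energy between the minima at the two ends of the path, in electronic energy at ωB97M-V/def2-TZVP//B3LYP-D3(BJ)/def2-SVP in the gas phase.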